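A: Start with the drawn structures: `CCCC[C@]1(CC)CS(=O)(=O)c2cc(O)ccc2[C@@H](c2ccccc2)[C@H]1[OH:1].CN(C)c1cc[n+:9]([C:2](C)=O)cc1.CC(C)C(=O)[O-:3]>>CCCC[C@]1(CC)CS(=O)(=O)c2cc(O)ccc2[C@@H](c2ccccc2)[C@H]1[O:1][C:2](C)=O.CC(C)C(=O)[OH:3].CN(C)c1cc[n:9]cc1`.

B: What is bonded to what on the left?

A: O1 sits on a ring carbon of the substrate and bears H1. C2 is the acetyl carbon, bonded to N9 of the pyridinium ring, and that ring carries the positive charge as drawn. O3 is an oxygen of the isobutyrate, which carries the negative charge. On the right O1 is bonded to C2, the former H1 sits on O3, and N9 is a neutral ring nitrogen. So O1-C2 forms, H1-O3 forms, C2-N9 breaks and O1-H1 breaks. What happens here is an acyl transfer from an acyl pyridinium ion to an alcohol, with a carboxylate taking the proton.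

B: What did the blind forecast make of the barrier?

A: The forecaster was given the drawings, the bonds that change, the method and the questions, and no number. The forecaster reasoned that the acetyl dimethylaminopyridinium would be a very strong electrophile and that the dimethylamino group would temper it. It reasoned that the isobutyrate would be a strong base in the gas phase. The forecaster argued that the quaternary ring carbon with its butyl and ethyl groups would hinder the approach of O1 to C2, and that the benzylic carbon with its phenyl group would do the same. It concluded that the barrier should lie somewhat above that of a simple secondary alcohol.

B: And the proton?

A: The forecaster reasoned that an alcohol would be far less acidic than the carboxylic acid in the gas phase and that H1 would not leave early. It argued that O1 would gain oxonium character on bonding to C2 and that its acidity would rise sharply. The forecaster pictured the energy maximum with the proton in flight. The forecaster expected H1 to be roughly shared between the two oxygens and slightly nearer O3. It reasoned that the electrophilic carbon would pull electron density from O1.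

B: What kind of calculation answers this?

A: The neural network potential OrbMol v2 supplied the energies and coordinates. The potential approximates ωB97M-V with def2-TZVPD. A small network taught on like steps at the potential's target DFT level adjusted the electronic energies and left the geometries unchanged. Barriers count from the path's first minimum, as gas-phase electronic energy; at the reactant end the molecules lie together as a single complex.

B: How large is the barrier?

A: This step shows a barrier that comes to 19.9 kcal/mol, and the blind forecast of 13.0 kcal/mol for the barrier ended up 6.9 kcal/mol too low. The barrier starts from one arrangement and conformer of the partners, and a lower one is not ruled out.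

B: And the reaction energy?

A: The step comes with a 2.0 kcal/mol reaction energy from one end of the path to the other, where the products stay together as one complex.

B: What happens around C2 at the transition state?

A: The Wiberg bond orders stem from GFN2-xTB. The optimised structure has O1-C2 at 1.77 Å at the saddle point and C2-N9 measuring 1.58 Å in the transition structure. For comparison come O1-C2 measuring 1.37 Å at the path's product end and C2-N9 measuring 1.45 Å at the start of the path. C2 carries a bond order of 0.51 for O1-C2 in the transition state and a bond order of 0.74 for C2-N9.

B: Where is H1?

A: H1 carries a bond order of 0.14 for O1-H1 and a bond order of 0.69 for H1-O3. On the side of O1, the computation yields O1-H1 of length 1.00 Å at the reactant end of the path and O1-H1 measuring 1.51 Å in the transition structure. The guess of 1.23 Å for O1-H1 ended up 0.28 Å too short.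

B: And on the side of O3?

A: Here the geometry gives H1-O3 at 0.98 Å in the path's last minimum and H1-O3 measuring 1.04 Å in the transition structure. The forecast of 1.20 Å for H1-O3 came out 0.16 Å too long. Zero-point energy is not part of the electronic energies, while a hydrogen moves in this step. The path ends with the pyridine off the carbon, and a shallow adduct in between cannot be ruled out at the reference level.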